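Question: which bonds change, and between which labelled atoms, in the step `C[Si](C)(C)[C:4](C)=[N+:5]=[N-:9].Cl[C:6]#[CH:1]>>C[Si](C)(C)[C@:4]1(C)[N:5]=[N:9][C:6](Cl)=[CH:1]1`?

The carbon C4 of the diazo compound carries a trimethylsilyl group and a methyl group and is bonded to N5, which is bonded to the terminal nitrogen N9; in the alkyne, C6 carries a chlorine and C1 a hydrogen. As drawn, from left to right, this step is a 1,3-dipolar cycloaddition of a diazo compound to an alkyne.

Two bonds form. C4-C1 joins the carbon with the silyl and methyl groups to the alkyne carbon with the hydrogen, and N9-C6 joins the terminal nitrogen to the alkyne carbon with the chlorine. C4-N5, a double bond in the diazo compound, drops to a single bond. C1-C6, a triple bond in the alkyne, is a double bond in the product. In the diazo compound N5 has a formal positive charge and N9 a formal negative charge; the product has no formal charges. The product `C[Si](C)(C)[C@:4]1(C)[N:5]=[N:9][C:6](Cl)=[CH:1]1` is a five-membered ring of C4, N5, N9, C6 and C1. C4 has four single bonds there, to silicon, the methyl carbon, N5 and C1, and it is a stereocentre, drawn with one configuration.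

One level serves throughout, B3LYP-D3(BJ)/def2-SVP, and the energies are electronic; every structure stays as optimised in the gas phase; a solvent model changes the energy alone; a barrier is counted from the separated molecules. From the gas phase to a conductor-like polarizable continuum model of toluene this step's barrier goes from 10.8 kcal/mol to 10.9 kcal/mol: the change of medium shifts the barrier by +0.1 kcal/mol. Among the steps counted for the class, 739 in all, a median shift of +1.0 kcal/mol is found, and a span of +0.1 kcal/mol to +1.7 kcal/mol for eight of ten; this step belongs to those counted and lies at the lower edge of that span. Where a further step of this class comes in, the estimate of the barrier in the conductor-like model of toluene is the value in the gas phase plus 1.0 kcal/mol, in most cases within 0.9 kcal/mol, the farthest that the span runs from its median; what the margin covers is the shift's spread among the counted steps, not a model's error; at 0.9 kcal/mol the margin is over half of the median's 1.0 kcal/mol: the rule says which way the barrier shifts rather than how far. This step's barrier by the rule is 10.8 kcal/mol plus 1.0 kcal/mol, which is 11.8 kcal/mol; the barrier computed in the conductor-like model of toluene is 10.9 kcal/mol, so that 0.9 kcal/mol lies between the two, inside the margin; the barrier in the gas phase, left as it is, lies 0.1 kcal/mol from the value computed in the conductor-like model of toluene: nearer than the rule's estimate.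

How often such an estimate holds was counted on some computed cases of the class; for further cases it may hold less often.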